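`c1cc[c:1]([F:9])[c:2]([c:10]1[O:4]CC)-[c:5]1[cH:6]ccc2[c:8]1[o:7]c(n2)Nc1cc(OC)c(c(c1)OC)OC`

The moving part is the bond C2-C5, which joins a benzene ring to the benzo ring of a benzoxazole: `c1cc[c:1]([F:9])[c:2]([c:10]1[O:4]CC)-[c:5]1[cH:6]ccc2[c:8]1[o:7]c(n2)Nc1cc(OC)c(c(c1)OC)OC`. An arylamino group with methoxy substituents sits on the oxazole ring, away from the axis. The motion is a turn around the bond that joins two aromatic rings, through the plane. Next to the axis, C1 bears a fluorine, C10 bears an ether oxygen, C6 bears a hydrogen and C8 belongs to a fused ring. In the flat form C10 lines up with C6, and C1 with C8.

The forecaster, working from the drawing alone, read the axis as a biaryl with flanking groups on most of its positions, though all of them were small. It judged this passage probably the easier of the pair, because the bulkier ethoxy group faced only a plain hydrogen, while O4 might even gain a faint attraction to H6 and the ethyl tail could swing away from the crowding. It saw the meeting of F9 with O7 as both steric and electrostatic, with lone-pair-rich atoms facing each other, yet the fused ring splayed O7 outward and eased that clash. It also allowed the central bond to stretch and both rings to bend at the transition state, which relieved further strain. Adding a moderate cost for each contact, it arrived at a barrier short of what larger groups would impose. For the start it pictured the rings well twisted, with flanking groups on both sides preventing any useful conjugation across the axis. The small fluorine and the splayed oxygen, it reasoned, still permitted some departure from perpendicular.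

Energies and structures come from OrbMol v2 (a neural network potential). The calculation followed the rotation from the start through the saddle point to the end. Gas-phase electronic energy is meant, measured from the starting form. The passage costs a barrier of 14.7 kcal/mol. The path started from a single starting conformer. On the barrier the forecaster gave 13.0 kcal/mol, which is 1.7 kcal/mol too low. The end lies at 0.0 kcal/mol against the start, which counts as level. The potential aims to copy ωB97M-V/def2-TZVPD. At the start the twist about C2-C5 is about 55°, at the saddle point 0°, at the end about 55°. On the twist at the start the forecaster said 60°, which is about 5° too wide. The ring edges meet on both sides at once as the rotation proceeds. The torsion angle C10-C2-C5-C8 measures 180° at the saddle. Where C10 passes C6, the nearest approach is O4···H6 at 1.90 Å. At the transition state, where C1 meets C8, F9···O7 is down to 2.33 Å. The geometry at the axis completes the account. At the transition state C2-C5 measures 1.52 Å; it is 1.48 Å at the start and 1.48 Å at the end. The angle C2-C5-C6 is 123° at the start, 121° in the transition state and 123° at the end. The passage with C10 facing C8 was not computed.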